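Let us read the drawing before anything else. The reactant is `C[CH2:5]/[N+:6](=N\O)[O-:4]`. C5 is a methylene carbon that carries a methyl group and sits on N6. N6 bears a formal positive charge, is double-bonded to a second nitrogen that carries a hydroxyl group, and holds the oxide oxygen O4 with its formal negative charge. The product is `C[CH2:5][O:4]/[N:6]=N/O`. There the ethyl group hangs on O4, and no formal charges are drawn.

Which bonds have to change? Only two. C5-N6 breaks. C5-O4 forms. The bond between N6 and O4 is drawn on both sides, so the reacting atoms C5, N6 and O4 make a ring of three atoms at the saddle point.

What would one expect from the structures alone? A forecaster who saw only the drawings pictured C5 as flattened and cation-like in the bridge. It reasoned that a primary carbon carries positive charge poorly and that the methyl group would help only weakly. The forecaster argued that the reactant's charge separation would be lost before the new bond could compensate, so it expected a costly step. On geometry, the forecaster expected the breaking bond to be stretched and the forming bond to be the shorter of the two, because it pictured the bridging carbon closer to the smaller oxygen. The forecaster also reasoned that the carbon would be largely detached before oxygen had taken hold, so the breaking should be further along than the making.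

Now the saddle point itself. The calculation gives lengths of 2.10 Å for C5-O4 and 1.98 Å for C5-N6 at the transition state. On the forming bond: the forecast of 1.95 Å for C5-O4 was 0.15 Å too short, which counts as a hit. On the breaking bond: the forecast of 2.05 Å for C5-N6 was 0.07 Å too long, which counts as a hit. The guess that the forming bond would be the shorter of the two does not hold, however: C5-O4 is the longer.

Lengths alone do not tell us how far each bond has changed, so we turn to bond orders. A word on definitions: bond orders are Wiberg bond orders in the IAO basis and charges are IAO charges, at B3LYP-D3(BJ)/def2-SVP on the data set's geometries. The calculation finds a bond order of 0.30 for C5-O4 at the transition state and a bond order of 0.38 for C5-N6. On how far each has come: C5-O4 has made 27% of its change in bond order, and C5-N6 has made 59% of its change in bond order. On the two changing bonds: the blind forecast that C5-N6 would be further along than C5-O4 at the transition state holds: at the transition state, C5-O4 is less advanced than C5-N6. How evenly do the two share the change? The calculation gives a synchronicity of 0.63 at the transition state, and on average the two forming and breaking bonds stand at 43% of their change in bond order at the transition state. On where that places the saddle point: the transition state is central.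

Is C5 really cation-like in the bridge? The charges speak to that: the calculation gives a charge of -0.01 e on C5 at the transition state, with a charge of -0.45 e on O4 and a charge of 0.12 e on N6.

Only now do we ask about energies, and we need a convention: barriers are counted from the reactant as the data set optimised it on its own; unless something else is named they are given in electronic energy, in the gas phase, at B3LYP-D3/TZVP. The saddle point and the energies, at B3LYP-D3/TZVP, come from the RGD1 data set, which assigned the saddle point to this reaction with a trained classifier and reports no path followed from it at a DFT level; ours, on the data set's geometries, are the bond orders and charges, at B3LYP-D3(BJ)/def2-SVP. How high is the climb? The calculation gives a 62.1 kcal/mol barrier in electronic energy at B3LYP-D3/TZVP in the gas phase (above the reactant as the data set optimised it on its own). On the barrier: the blind forecast of 44.0 kcal/mol for the barrier in electronic energy at B3LYP-D3/TZVP in the gas phase (above the reactant as the data set optimised it on its own) was 18.1 kcal/mol too low. How do the two sides compare? The calculation gives a reaction energy in electronic energy at B3LYP-D3/TZVP in the gas phase (between the molecules of the two sides, each as the data set optimised it on its own) that comes to -5.5 kcal/mol. For the way back, the calculation gives a 67.6 kcal/mol reverse barrier in electronic energy at B3LYP-D3/TZVP in the gas phase (above the product as the data set optimised it on its own).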